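`[Au+:2]<-1(<-[P:3](C(C)C)(C(C)C)C(C)C)<-[C:5](c2c(ccc(c2)/C=C2/C(=O)N(CC(O)=O)C(=O)S2)[NH2:4])#[C:1]1C`

I begin with the groups beside the metal, Au2. `[Au+:2]<-1(<-[P:3](C(C)C)(C(C)C)C(C)C)<-[C:5](c2c(ccc(c2)/C=C2/C(=O)N(CC(O)=O)C(=O)S2)[NH2:4])#[C:1]1C>>[Au:2](<-[P:3](C(C)C)(C(C)C)C(C)C)[C:5]1c2c([NH2+:4][C:1]=1C)ccc(/C=C1\SC(N(C1=O)CC(=O)O)=O)c2`. An arrow shows a ligand atom that lends electrons to the metal, and neighbouring carbons with arrows are held side-on as one unit. At the start Au2 holds triisopropylphosphine. Its other partner is the alkyne, with C5 triple-bonded to C1. C1 carries a methyl group. C5 sits on a benzene ring, and the neighbouring ring carbon carries the amino group N4. Further round, that benzene ring carries an alkene link to a thiazolidinedione ring, which has an acetic acid arm on its nitrogen. I set that far part aside, as both drawings show it with the same bonds.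

The neural network potential OrbMol v2 supplied the coordinates and energies. Now I look for the atoms that move. As drawn, C1-N4 forms while Au2-C1 breaks. The step is the closure of a five-membered ring by a neighbouring heteroatom on a gold-bound alkyne. In the end drawing, N4 is bonded to C1, C1 to C5, and the new ring shares an edge with the benzene ring. That is an indole core. Au2 holds C5 and P3 there, and N4 bears a positive sign. The whole holds a single positive charge, and the counterion was left out.

The drawing leaves me some questions. How far apart are C1 and N4 in the transition structure? How does gold let go of C1? Does it tighten its hold on C5? Does the alkyne stretch, and does it bend? Does the phosphine stay put?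

I take them in turn. At the transition state C1-N4 is 2.30 Å, after the step 1.53 Å. Before the step Au2-C1 is 2.30 Å, at the transition state 2.90 Å, after the step 3.18 Å. Before the step Au2-C5 is 2.30 Å, at the transition state 2.12 Å, after the step 2.08 Å. Next comes the alkyne itself. C5-C1 is 1.26 Å in the transition state, against 1.23 Å before the step and 1.33 Å after the step. At the transition state the angle Au2-C5-C1 comes to 116°; it is 75° before the step and 136° after the step. Last, I check the phosphine side. Au2-P3 is 2.31 Å before the step, 2.31 Å at the transition state and 2.32 Å after the step. The angle P3-Au2-C5 is 168° both at the saddle point and after the step.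

That settles the shape. What does the step cost, and where does it end? OrbMol v2 was fitted to ωB97M-V/def2-TZVPD, and a small network trained at this level on similar steps corrected the electronic energies. The electronic energies hold no zero-point energy. The zero is the starting minimum, with gas-phase electronic energy. I read off a climb of 16.6 kcal/mol to the saddle point. The barrier is that of a single starting conformer. The end lies at -0.8 kcal/mol against the start, which counts as level. This is one step of the cycle, from a complex taken as formed.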